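The bonds to make and break can be read from `CCOC(=O)[C:7](=[CH2:4])[CH2:6][S@:9](C)=[O:2]>>CCOC(=O)[C:7]([CH2:4][O:2][S:9]C)=[CH2:6]`: C4-O2 forms and C6-S9 breaks. As drawn, from left to right, this step is a [2,3]-sigmatropic rearrangement of an allylic sulfoxide or selenoxide (the Mislow-Evans type).

On the left stands an ethyl ester with a sulfoxide in its side chain. C7, the central carbon of the three-carbon allyl unit, carries the ester group. C4 and C6 are the two methylene ends of that unit: C4 is the terminal alkene carbon, joined to C7 by the double bond, and C6 is joined to C7 by a single bond and carries the sulfur. S9 bears a methyl group and O2, and it is drawn as a defined stereocentre. On the right stands an isomer of the same ethyl ester. C4 is a methylene bonded to O2, and O2 is bonded to S9, which gives a carbon-oxygen-sulfur chain ending in the methyl group on sulfur. C6 is now the terminal alkene carbon. C7-C6 rises to a double bond and C4-C7 drops to a single bond. S9-O2 drops to a single bond as well. S9 has two neighbours on the product side, O2 and the methyl carbon, and the product drawing puts no stereo mark on it.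

The comparison is of electronic energies in the gas phase; both levels are run on one set of geometries, from B3LYP-D3(BJ)/def2-SVP; by reaction energy is meant the difference between the reactant and the product, each at its lowest located minimum. From B3LYP-D3(BJ)/def2-SVP to B3LYP-D3(BJ)/def2-TZVP this step's reaction energy goes from -7.0 kcal/mol to 5.3 kcal/mol; the shift is +12.3 kcal/mol; the reaction energy's sign turns between the two levels. Over 139 counted steps of this class, the median shift is +11.6 kcal/mol and eight of ten fall between +6.5 kcal/mol and +13.0 kcal/mol; among those counted, this step lies inside that span. As to a further step of the class, add 11.6 kcal/mol to the value at B3LYP-D3(BJ)/def2-SVP, and the result estimates its reaction energy at B3LYP-D3(BJ)/def2-TZVP, allowing 5.1 kcal/mol, as far as that span reaches from the median; the margin tells how well the one level can stand in for the other in this class, not how accurate either is. Applied to this step, the rule turns -7.0 kcal/mol into 4.6 kcal/mol (plus 11.6 kcal/mol), where B3LYP-D3(BJ)/def2-TZVP gives 5.3 kcal/mol; the difference, 0.7 kcal/mol, is inside the margin.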